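Look at the bonds that have to be made and broken in `CC(C)(C)[C:5]1=[C:6](C)[CH2:7]S[CH2:3]1>>CC(C)(C)[c:5]1[c:6](C)[cH:7]s[cH:3]1.[H][H]`: H3-H7 forms, and H3-C3 and C7-H7 break. The step drawn here, read from left to right, is a loss of dihydrogen from a five-membered ring (a 1,4-elimination across the ring).

Now read the ring with me. You have five ring atoms: the sulfur, C3, C5, C6 and C7. C3 and C7 are the two carbons bonded to the sulfur, and each is a methylene carbon in the reactant. H3 is one of the two hydrogens on C3, and H7 is one of the two on C7. C5 bears the tert-butyl group, C6 bears the methyl group, and these two carbons share the double bond of the reactant. What do you get when H3 and H7 go? The ring stays, with both groups on the same carbons, and each of C3 and C7 keeps one hydrogen: that is `C[c:6]1[cH:7]s[cH:3][c:5]1C(C)(C)C`. The sulfur keeps its bonds to C3 and C7. H3 and H7 stand on two different carbons with the sulfur between those carbons, and they leave as one molecule, `[H][H]`.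

We need two conventions for the path. Read the numbers this way: unless the sentence names something else, read every energy as electronic energy at B3LYP-D3(BJ)/def2-SVP in the gas phase and every barrier as measured from the minimum at the reactant end of the path. And bond orders are Wiberg bond orders in the IAO basis.

Now to the path. The three bonds to watch are H3-H7, H3-C3 and C7-H7. In the calculation, the point at 7% of the stretch of the path in which the bonds change has an electronic energy at B3LYP-D3(BJ)/def2-SVP in the gas phase of 33.7 kcal/mol above the minimum at the reactant end of the path, with 1.52 Å for H3-H7 (bond order 0.06), 1.23 Å for H3-C3 (0.85), 1.23 Å for C7-H7 (0.85).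

How high is the pass you have to cross? The calculation gives a barrier of 58.4 kcal/mol at B3LYP-D3(BJ)/def2-SVP in the gas phase, in electronic energy, above the minimum at the reactant end of the path. Beside it stands a barrier of 61.4 kcal/mol at ωB97M-V/def2-TZVP//B3LYP-D3(BJ)/def2-SVP in the gas phase, in electronic energy, above the minimum at the reactant end of the path.

Where on the path does the transition state lie? The transition state comes at 36% of the stretch of the path in which the bonds change.

And what do H3-H7, H3-C3 and C7-H7 look like at that spot? The point at 36% of the stretch of the path in which the bonds change has an electronic energy at B3LYP-D3(BJ)/def2-SVP in the gas phase of 58.4 kcal/mol above the minimum at the reactant end of the path, with 1.04 Å for H3-H7 (bond order 0.44), 1.54 Å for H3-C3 (0.46), 1.53 Å for C7-H7 (0.46).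

Is that early or late? Early or late is judged here by the bond orders: on average the three forming and breaking bonds have come 49% of their way at the transition state (early under 40%, late over 60%), which makes it central; the place on the way, in per cent of the stretch, is a second measure.

Which of the two breaking bonds has come further at that stage? H3-C3 and C7-H7 are about equally far along at the transition state.

Do the bonds change one after the other, or as a group? Along the path H3-C3 and C7-H7 change together, and along the path H3-C3 and H3-H7 change together. The path has a single stage.

Look once more at H3-H7, H3-C3 and C7-H7: the point at 99% of the stretch of the path in which the bonds change has an electronic energy at B3LYP-D3(BJ)/def2-SVP in the gas phase of 32.3 kcal/mol above the minimum at the reactant end of the path, with 0.77 Å for H3-H7 (bond order 0.93), 2.15 Å for H3-C3 (0.04), 2.14 Å for C7-H7 (0.04). From the point at 99% of that stretch the energy has 19.7 kcal/mol yet to fall to the minimum at the product end of the path. For the step as a whole you have a 12.6 kcal/mol reaction energy at B3LYP-D3(BJ)/def2-SVP in the gas phase, in electronic energy, between the minima at the two ends of the path.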